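Let us put the step on the board: `C/C(=[C-:4]\N)[N@H+:3](N)[CH:2](C)C>>C/C(=[C:4](\N)[CH:2](C)C)[NH:3]N`. C2 carries two methyl groups and a hydrogen, and it is bonded to N3. N3 bears a formal positive charge, a hydrogen and an amino group, and its remaining bond goes to the carbon that carries a methyl group. That carbon is double-bonded to C4, which bears a formal negative charge and an amino group of its own. On the right of the arrow, C2 is bonded to C4, N3 keeps its hydrogen and its amino group, and neither formal charge remains. In the same step, C2-N3 breaks and C2-C4 forms.

The saddle point of this step and the minima on both sides were optimised at B3LYP-D3(BJ)/def2-SVP, in the gas phase. Every other level is a single point on those geometries. So we have open questions to put to the calculation. How high is the barrier at each level? What does the reaction energy come to? How far does each barrier stand from the one at the geometry's own level?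

Energies are given in electronic energy at B3LYP-D3(BJ)/def2-SVP in the gas phase, unless something else is named, and a barrier is counted from the minimum at the reactant end of the path. For the step on the board, the calculation finds a barrier of 37.6 kcal/mol in electronic energy above the minimum at the reactant end of the path at B3LYP-D3(BJ)/def2-SVP in the gas phase. Now we turn to the single points on these geometries. The first of them returns a barrier of 36.7 kcal/mol in electronic energy above the minimum at the reactant end of the path at B3LYP/def2-SVP//B3LYP-D3(BJ)/def2-SVP in the gas phase. Next on the board we write a barrier of 44.5 kcal/mol in electronic energy above the minimum at the reactant end of the path at M06-2X/def2-TZVP//B3LYP-D3(BJ)/def2-SVP in the gas phase. The third single point gives a barrier of 43.9 kcal/mol in electronic energy above the minimum at the reactant end of the path at ωB97M-V/def2-TZVP//B3LYP-D3(BJ)/def2-SVP in the gas phase.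

Now the product end of the path. For the whole step, we write down a -56.7 kcal/mol reaction energy in electronic energy between the minima at the two ends of the path at B3LYP-D3(BJ)/def2-SVP in the gas phase. The single points, in the same order, begin with a -58.1 kcal/mol reaction energy in electronic energy between the minima at the two ends of the path at B3LYP/def2-SVP//B3LYP-D3(BJ)/def2-SVP in the gas phase. Beside it stands a -56.9 kcal/mol reaction energy in electronic energy between the minima at the two ends of the path at M06-2X/def2-TZVP//B3LYP-D3(BJ)/def2-SVP in the gas phase. The third entry is a -56.5 kcal/mol reaction energy in electronic energy between the minima at the two ends of the path at ωB97M-V/def2-TZVP//B3LYP-D3(BJ)/def2-SVP in the gas phase.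

That leaves the distance of each barrier from the geometry's own level. We start with the dispersion term: at B3LYP-D3(BJ)/def2-SVP, in electronic energy, the D3(BJ) dispersion term moves the barrier, counted from the minimum at the reactant end of the path, by 0.8 kcal/mol, which counts as about the same. Turning to the next single point, set against B3LYP-D3(BJ)/def2-SVP, M06-2X/def2-TZVP//B3LYP-D3(BJ)/def2-SVP raises the barrier, counted from the minimum at the reactant end of the path, by 7.0 kcal/mol, both in electronic energy in the gas phase. Finally, set against B3LYP-D3(BJ)/def2-SVP, ωB97M-V/def2-TZVP//B3LYP-D3(BJ)/def2-SVP raises the barrier, counted from the minimum at the reactant end of the path, by 6.3 kcal/mol, both in electronic energy in the gas phase.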